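I start with what the forecaster could see. It had the structures, the list of bonds that change, the level and the medium. It had no number from the calculation.

The reactant is `CC1(O)COC1`, a ring of four atoms with one oxygen. With labels it reads `CC1(O)C[O:6][CH2:3]1`. C3 is a ring carbon next to O6, and it carries H3a and H3b. The methyl and hydroxyl groups stand on the neighbouring ring carbon. The products are `C[C@@]1(O)C[O+:6]=[C-:3]1` and `[H][H]`. I read the changes off the drawing. C3-H3a breaks. C3-H3b breaks. H3a-H3b forms. The reacting atoms C3, H3a and H3b make a ring of three atoms at the transition state.

Now the forecast. The forecaster reasoned that both hydrogens leave one carbon and that C3 would remain as a divalent carbon. It reasoned that a lone pair on the neighbouring oxygen would support that carbon. The forecaster thought the two bonds from carbon to hydrogen would have to be given up before the new bond and the oxygen could pay anything back. From this it expected a demanding barrier. The forecaster pictured an uneven departure, in which one hydrogen would go and swing toward the other. It guessed that C3-H3b would be the stretched one. The forecaster thought the two hydrogens would already stand close to each other at the saddle point. From a stretched breaking bond and a close hydrogen pair the forecaster inferred that the transition state would be late.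

I turn to the calculation, geometry to begin with. At the start the calculation gives a C3-H3a distance of 1.11 Å at the reactant end of the path and a C3-H3b distance of 1.10 Å. The saddle point shows 0.95 Å for H3a-H3b and 1.27 Å for C3-H3a and 1.85 Å for C3-H3b at the transition state. At the far end the calculation gives an H3a-H3b distance of 0.77 Å at the product end of the path.

Next I ask how far the bonds have changed. A word on terms: by bond order is meant the Wiberg bond order in the IAO basis, by charge the IAO charge, at B3LYP-D3(BJ)/def2-SVP. The calculation finds that H3a-H3b has made 40% of its change in bond order at the transition state, and that C3-H3a has made 42% of its change in bond order. For the third bond, C3-H3b has made 51% of its change in bond order. As an overall measure, on average the three forming and breaking bonds stand at 44% of their change in bond order. On the course of the path, the path has a single stage.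

Now the energy. The convention comes before it: barriers are counted from the minimum at the reactant end of the path; unless something else is named they are given in electronic energy, in the gas phase, at ωB97M-V/def2-TZVP//B3LYP-D3(BJ)/def2-SVP. The calculation gives a barrier of 93.1 kcal/mol in electronic energy above the minimum at the reactant end of the path at ωB97M-V/def2-TZVP//B3LYP-D3(BJ)/def2-SVP in the gas phase.

The verdicts, one by one. On the height: the blind forecast of 88.0 kcal/mol for the barrier in electronic energy above the minimum at the reactant end of the path at ωB97M-V/def2-TZVP//B3LYP-D3(BJ)/def2-SVP in the gas phase came out 5.1 kcal/mol too low. On the hydrogen pair: the blind forecast of 1.05 Å for H3a-H3b at the transition state came out 0.10 Å too long, which counts as a hit. On the stretched bond: the forecast of 1.55 Å for C3-H3b came out 0.30 Å too short. On the place of the saddle point: the blind forecast that the transition state would be late does not hold: this is a central transition state.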